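Question: which bonds change in this step, what does each molecule become, and what does the computed barrier say for a further step of its class?

In the reaction `CC(=O)[C:6]1=[C:4](C)[N:9](c2ccccc2)[C:10](=[O:3])[C:2]1=[O:5]>>CC(=O)[C:6](/[C:4](C)=[N:9]/c1ccccc1)=[C:2]=[O:5].[C-:10]#[O+:3]`, the reactant carries an acetyl group on C6, a methyl group on C4 and a phenyl group on N9. The step drawn here, read from left to right, is a loss of carbon monoxide from a pyrrole-2,3-dione to an imidoylketene.

The reactant `CC(=O)[C:6]1=[C:4](C)[N:9](c2ccccc2)[C:10](=[O:3])[C:2]1=[O:5]` is built on a five-membered ring of C6, C4, N9, C10 and C2, with a double bond between C6 and C4. C10 and C2 are neighbouring carbonyl carbons: C10 bears O3 and is bonded to N9, while C2 bears O5 and is bonded to C6. N9 has three carbon neighbours: C4, C10 and a carbon of the phenyl group.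

Two bonds break, N9-C10 and C10-C2, and both belong to C10, whose sole partner in the product is O3. This pair of atoms forms `[C-:10]#[O+:3]`, drawn with a negative formal charge on C10 and a positive one on O3, and C10-O3 rises to a triple bond. The remaining atoms form the open chain `CC(=O)[C:6](=[C:2]=[O:5])/[C:4](C)=[N:9]/c1ccccc1`. In this chain, N9-C4 rises to a double bond, C2-C6 rises to a double bond, and C6-C4 drops to a single bond. N9 is now an imine nitrogen, bonded to C4 and the phenyl group. C2 is the central carbon of a ketene unit, with double bonds to C6 and O5.

As its zero a barrier has the reactant at its lowest located minimum; nothing was optimised in a solvent model: the gas-phase geometries are kept, and the energy in such a model is computed on them as they are; every barrier here is an electronic energy at B3LYP-D3(BJ)/def2-SVP. This step has a barrier of 45.3 kcal/mol in the gas phase and one of 50.6 kcal/mol in a conductor-like polarizable continuum model of acetonitrile: the change of medium shifts the barrier by +5.3 kcal/mol. With 245 steps of this class counted, this change of medium moves the barrier by +5.1 kcal/mol in the median; +4.0 kcal/mol to +6.0 kcal/mol covers eight of ten steps; this step is one of the counted; it lies within that span. Turning to a further step of this class, the barrier in the gas phase plus 5.1 kcal/mol serves as the estimate of the one in the conductor-like model of acetonitrile, the margin being 1.1 kcal/mol (so far does the span reach from its median); the margin takes up the spread of the shift: how near a continuum model comes to a real solvent is another matter. This step's barrier by the rule is 45.3 kcal/mol plus 5.1 kcal/mol, which is 50.4 kcal/mol, beside 50.6 kcal/mol computed in the conductor-like model of acetonitrile; the gap, 0.2 kcal/mol, lies inside the margin; the barrier in the gas phase, left as it is, lies 5.3 kcal/mol from the value computed in the conductor-like model of acetonitrile.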